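`C[CH:3]=[N+:8]=[N-:4].CO[C:1]#[C:7]C>>CO[C:1]1=[C:7](C)[N:4]=[N:8][C@H:3]1C`

`C[CH:3]=[N+:8]=[N-:4].C[C:7]#[C:1]C(F)(F)F>>C[C@@H:3]1[N:8]=[N:4][C:7](C)=[C:1]1C(F)(F)F`

The two reactions shown share their class: either one, taken from left to right as drawn, is a 1,3-dipolar cycloaddition of a diazo compound to an alkyne.

The methoxy member and the trifluoromethyl member start from one and the same diazo compound: a chain of C3, N8 and N4, with a methyl group on C3, a positive formal charge on N8 and a negative one on N4. Its partner on the left-hand side is in each case an alkyne, with a triple bond C1-C7 and a methyl group on C7. On the right-hand side each member has a single molecule with a ring of five atoms: C1, C7, N4, N8 and C3. Two bonds form, the same two in both members: C3-C1 closes one side of the ring and N4-C7 the other. No bond is gone: C3-N8 drops to a single bond, and C1-C7, triple on the left-hand side, is a double bond on the right-hand side. The formal charges on N8 and N4 are gone too. One group is changed between the members, and it stands directly on C1, an atom whose bonds change. The methoxy member has the methoxy group there, joined through its oxygen; the trifluoromethyl member has the trifluoromethyl group there, joined through its carbon. That group stays on C1 on both sides: on an alkyne carbon on the left, on a ring carbon bonded to C3 and C7 on the right.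

Which member has the lower, that is the more negative, reaction energy is said only for differences above 1.0 kcal/mol; at neither level is a structure relaxed again: reactants and products stand as optimised at B3LYP-D3(BJ)/def2-SVP; either member's reaction energy is a difference between the separate, relaxed molecules of the two sides: right-hand side less left-hand side; only the level changes; the reaction energies stay electronic and in the gas phase.

At M06-2X/def2-TZVP the reaction energy of the methoxy member is -60.6 kcal/mol and that of the trifluoromethyl member -57.4 kcal/mol: the methoxy member is lower in reaction energy by 3.2 kcal/mol.

The methoxy member has a reaction energy of -66.3 kcal/mol at ωB97M-V/def2-TZVP, the trifluoromethyl member one of -62.4 kcal/mol; the difference comes to 3.9 kcal/mol, and the lower value belongs to the methoxy member.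

Run the trifluoromethyl member's reaction forwards and the methoxy member's backwards, on paper: the energy of that exchange is the trifluoromethyl member's reaction energy less the methoxy member's.

As the level changes, the methoxy member's reaction energy shifts by -5.7 kcal/mol, the trifluoromethyl member's by -5.0 kcal/mol; the difference between the two changes by 0.7 kcal/mol, from +3.2 kcal/mol to +3.9 kcal/mol.

For this class the count runs over 566 pairs, which draw on 491 reactions: a pair's difference changes by a median of 0.4 kcal/mol, against 5.2 kcal/mol for a reaction energy alone, both as sizes; in eight pairs out of ten the change is 0.7 kcal/mol or less; a lower member is named at M06-2X/def2-TZVP in 446 pairs; at ωB97M-V/def2-TZVP that member stays lower in 436, gives way in none, and the call is too close in 10; this pair was itself counted for the class.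

In the case of one more pair from this class, the difference at M06-2X/def2-TZVP serves as the estimate at ωB97M-V/def2-TZVP, to within 0.7 kcal/mol eight times out of ten; the lower member stays the lower in 436 of 446 pairs that can be ranked; for a single reaction energy the median shift is 5.2 kcal/mol: at least twice a difference's 0.4 kcal/mol; agreement between the two settings is counted; the accuracy of either level is a separate matter.

For this pair the rule is off by 0.7 kcal/mol, a miss within the 0.7 kcal/mol that covers eight pairs in ten; and the methoxy member keeps the lower reaction energy from M06-2X/def2-TZVP to ωB97M-V/def2-TZVP.

How often such an estimate holds was counted on some computed cases of the class; for further cases it may hold less often.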